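The groups on and next to the reacting atoms can be read straight off the drawing: `C/[N:1]=[N+:6](\C)[N-:7]C(=O)C(F)(F)F.C/[CH:4]=[CH:3]/CC#N>>C[N:1]1[N:6](C)[N:7](C(=O)C(F)(F)F)[C@H:4](C)[C@H:3]1CC#N`

As drawn, from left to right, this step is a 1,3-dipolar cycloaddition of an azimine to an alkene.

Which groups sit on the nitrogen chain? In `C/[N:1]=[N+:6](\C)[N-:7]C(=O)C(F)(F)F` three nitrogen atoms stand in a row. N1 bears a methyl group and is joined to N6 by a double bond. N6 bears a second methyl group and the formal positive charge. N7, at the other end of the chain, bears the formal negative charge and a trifluoroacetyl group: the carbonyl carbon is attached directly to N7, and the trifluoromethyl group sits on that carbonyl carbon.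

Which groups sit on the alkene? In `C/[CH:4]=[CH:3]/CC#N` C3 and C4 share the double bond, and each of them holds one hydrogen. C4 bears a methyl group. C3 bears a methylene group, and that methylene group carries the cyano group, so the cyano group stands one carbon away from C3. The two carbon substituents are drawn trans across the double bond.

Which atoms become joined? The two ends of the nitrogen chain meet the two alkene carbons, and two bonds form. N1-C3 forms between the methyl-bearing end of the chain and the carbon with the cyanomethyl group. N7-C4 forms between the acylated end of the chain and the carbon with the methyl group.

What becomes of the bonds already present? N1-N6 drops to a single bond, and C3-C4 drops to a single bond. N6-N7 is drawn as a single bond on both sides of the arrow.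

What is new in the product? `C[N:1]1[N:6](C)[N:7](C(=O)C(F)(F)F)[C@H:4](C)[C@H:3]1CC#N` holds a saturated five-membered ring of three nitrogen atoms and two carbon atoms, and the formal charges on N6 and N7 are gone.

Geometries from B3LYP-D3(BJ)/def2-SVP; on them electronic energies in the gas phase, barriers from the complex of the two partners. From the separated molecules this step's barrier at B3LYP-D3(BJ)/def2-SVP reads 1.8 kcal/mol; they first bind to a complex 12.0 kcal/mol below them, and from that complex the barriers here are counted. One caution: in a basis of this size each partner borrows the other's basis functions once the two are close, which lowers the complex and the transition state by a few kcal/mol against the separated molecules (basis-set superposition).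

At B3LYP-D3(BJ)/def2-SVP this step's barrier is 13.8 kcal/mol, at ωB97M-V/def2-TZVP 17.9 kcal/mol: a move by +4.1 kcal/mol. Of its class 186 steps are computed alike: for them that move has a median of +4.7 kcal/mol, and eight of ten lie between +2.8 kcal/mol and +6.3 kcal/mol: this step lies inside that span. In eight of ten or more of these steps the class's median, added to the barrier at B3LYP-D3(BJ)/def2-SVP, gave the barrier at ωB97M-V/def2-TZVP to within 1.9 kcal/mol: on a next step of the class computed alike allow for that much. This step's own sum, 18.5 kcal/mol, misses its barrier at ωB97M-V/def2-TZVP by 0.6 kcal/mol: within the allowance; without the median added the miss is 4.1 kcal/mol; this step is itself among the 186 steps counted.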